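`N#[C:7]/[C:6](N)=[CH:1]\[OH:8]`

Student: How far apart do the barriers of this step lie at two levels of theory, and what do I allow for on a next step of its class?

Tutor: Start with what the drawing shows. In this enol, C6 carries an amino group and a cyano group attached through C7, C1 carries one hydrogen and the hydroxyl oxygen O8, and the two carbons share a double bond: `N#[C:7]/[C:6](N)=[CH:1]\[OH:8]>>N[C:6]#[CH:1].N#[C:7][OH:8]`. The class of this step gathers steps that start from one molecule, drawn from a public data set and recomputed alike, in each of which, as here, a carbon-oxygen bond forms, a carbon-carbon bond breaks, a carbon-oxygen bond breaks and a carbon-carbon double bond becomes a triple bond. For the class it counts which bonds change and which of them share an atom, nothing else in the molecule; no member has more than 10 non-hydrogen atoms. As drawn, the cyano group and the hydroxyl group stand cis across C6-C1. Two bonds break in this step: C6-C7, which takes the cyano carbon off the enol, and C1-O8, which takes the oxygen off the other enol carbon. One bond forms, O8-C7, joining that oxygen to the cyano carbon. At the saddle point the reacting atoms form a ring of four atoms: O8, C7, C6 and C1. Two molecules come out of the step. C6-C1 rises to a triple bond in the ynamine `[CH:1]#[C:6]N`, where C6 now bears only the amino group beyond that triple bond and C1 bears its hydrogen. The other product is cyanic acid `N#[C:7][OH:8]`, where C7 bears the hydroxyl oxygen and its nitrile nitrogen. Electronic energies in the gas phase, barriers from the minimum at the reactant end of the path; both levels on geometries from B3LYP-D3(BJ)/def2-SVP. From B3LYP-D3(BJ)/def2-SVP to ωB97M-V/def2-TZVP this step's barrier goes from 85.6 kcal/mol to 89.8 kcal/mol: by +4.2 kcal/mol. In its class, 87 steps computed alike, the same change comes to +0.3 kcal/mol in the median and to between -4.0 kcal/mol and +4.1 kcal/mol in eight of ten: this step lies over the upper end of that span. The class's median move is small, +0.3 kcal/mol, so it is the allowance that counts; take the barrier at B3LYP-D3(BJ)/def2-SVP of a next step computed alike and add the median of its class; the barrier at ωB97M-V/def2-TZVP should lie within 4.3 kcal/mol of that: eight of ten or more of the counted steps lay inside. This step's own barriers, 85.6 kcal/mol at B3LYP-D3(BJ)/def2-SVP and 89.8 kcal/mol at ωB97M-V/def2-TZVP, differ by 4.2 kcal/mol; the sum with the median, 85.9 kcal/mol, is 3.9 kcal/mol off, within the allowance; that allowance is the span's longer side from the median: a step can lie beyond the end nearer the median and within the allowance. This step is itself among the 87 steps counted.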